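I start with what is drawn. One molecule is `CC[N+:1](=[CH2:2])[O-:9]`, a nitrone. C2 is a bare methylene end, double-bonded to N1. N1 carries an ethyl group and O9. N1 bears the formal positive charge and O9 the formal negative one. The other molecule is `C[C:8]#[C:5]c1cccnc1`, an alkyne. C8 and C5 are joined by the triple bond. C8 carries a methyl group. C5 carries the pyridyl ring. So the alkyne has two different ends, and I have to work out which end can meet which end of the nitrone.

Two new bonds must form, and C2 and O9 are the atoms that take them. That gives two ways. I write out the first one. Path 1 is `CC[N+:1](=[CH2:2])[O-:9].C[C:8]#[C:5]c1cccnc1>>CC[N:1]1[CH2:2][C:8](C)=[C:5](c2cccnc2)[O:9]1`. Here C2-C8 forms and O9-C5 forms. The methyl-bearing carbon ends up bonded to C2, and the pyridyl-bearing carbon ends up bonded to O9. Now the second one. Path 2 is `CC[N+:1](=[CH2:2])[O-:9].C[C:8]#[C:5]c1cccnc1>>CC[N:1]1[CH2:2][C:5](c2cccnc2)=[C:8](C)[O:9]1`. Here C2-C5 forms and O9-C8 forms. The pyridyl-bearing carbon is now the one bonded to C2, and the methyl-bearing carbon is the one bonded to O9. I check the two product rings. Each holds N1, C2, O9, C5 and C8, five atoms in all. Each has a double bond between C5 and C8. On both paths C2-N1 drops to a single bond. The starting structures are shared, so the fork lies in the orientation alone.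

What might set the orientation? The forecaster mistook C2 for the nucleophilic end of the dipole, which in a nitrone is the oxygen. From that premise, the forecaster reasoned that C2 should prefer C8. On that view, bonding C2 to C8 would leave developing negative or radical character on C5, and the pyridyl ring could delocalise it there. The forecaster argued that conjugation with the ring should place the large acceptor coefficient on C8. Path 2 would put C2 on C5, and it would leave the lagging charge on a carbon stabilised by a methyl group alone. The forecaster expected that path 1 would have the lower barrier.

Unless the sentence names something else, read every energy as electronic energy at ωB97M-V/def2-TZVP on geometries from B3LYP-D3(BJ)/def2-SVP in the gas phase and every barrier as measured from the separated molecules. The blind forecast that path 1 would have the lower barrier does not hold: the barrier in electronic energy above the separated molecules at ωB97M-V/def2-TZVP//B3LYP-D3(BJ)/def2-SVP in the gas phase on path 2, 13.6 kcal/mol, and that on path 1, 14.5 kcal/mol, are about the same.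

I go back to the geometries behind those barriers. On each path the reacting atoms form a ring of five atoms at the transition state. How far have the new bonds come? I need a measure for that. Bond orders are Wiberg bond orders in the IAO basis, at B3LYP-D3(BJ)/def2-SVP.

I take path 1. The two distances to look at are C2-C8 and O9-C5. The optimised structure has C2-C8 at 2.11 Å and O9-C5 at 2.22 Å at the transition state of path 1. In bond order, C2-C8 has made 38% of its change in bond order, and O9-C5 has made 26% of its change in bond order.

I note those figures and turn to path 2. The two distances to look at are now C2-C5 and O9-C8. Its structure has C2-C5 at 2.21 Å and O9-C8 at 2.05 Å at the transition state of path 2. Here C2-C5 has made 33% of its change in bond order, and O9-C8 has made 32% of its change in bond order. At the transition state of path 2, C2-C5 and O9-C8 are about equally far along.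

Where do these structures stand on the way from the molecules to the rings? The transition state is early in both paths.

Now I put the two barriers next to each other. The barrier in electronic energy above the separated molecules at ωB97M-V/def2-TZVP//B3LYP-D3(BJ)/def2-SVP in the gas phase of path 1 and that of path 2 lie 0.9 kcal/mol apart, which counts as about the same. I commit to the plain reading of that gap. Path 2 and path 1 lie too close to name a winner.

Next come the two rings I drew at the start. Which reaction energy goes with which ring? The reaction energy in electronic energy between the separate, relaxed molecules of the two sides at ωB97M-V/def2-TZVP//B3LYP-D3(BJ)/def2-SVP in the gas phase on path 2, -49.7 kcal/mol, is lower than that on path 1, -47.5 kcal/mol.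

I turn back to the barriers for one last question. What do they look like at the level that supplied the geometries? The barrier in electronic energy above the separated molecules at B3LYP-D3(BJ)/def2-SVP in the gas phase on path 2, 9.1 kcal/mol, and that on path 1, 9.0 kcal/mol, are about the same.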